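The reaction `C[C:4]1(C)[CH:9]=[CH:7][C:2](c2ccc(Br)cc2)=[CH:1][S:8]1>>C[C:4](C)=[CH:9]/[CH:7]=[C:2](/c1ccc(Br)cc1)[CH:1]=[S:8]` carries two methyl groups on C4, the ring carbon bonded to sulfur, and a para-bromophenyl group on C2, the neighbour of C1.

The step drawn here, read from left to right, is a six-electron ring opening of a 2H-thiopyran, in which the bond from sulfur to the saturated ring carbon breaks, to an open-chain thiocarbonyl compound with a cis middle double bond.

What is the molecule on the left? It is a ring of six atoms, five carbons and one sulfur. Starting from sulfur, S8 is bonded to C1 by a single bond, C1 to C2 by a double bond, C2 to C7 by a single bond, C7 to C9 by a double bond, C9 to C4 by a single bond, and C4 to S8 by a single bond. Each of C1, C7 and C9 carries one hydrogen, and S8 carries none.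

What is the molecule on the right? It is an open chain of the same six atoms, with sulfur at one end and C4 at the other. The chain has three double bonds: two between carbons and one between carbon and sulfur. S8 now has C1 as its one neighbour, and C4 has C9 and its two methyl carbons as its three neighbours.

Which bonds are gone, and which are new? S8-C4 breaks, and the right side shows a bond between no pair of atoms that was unbonded on the left. The new double bonds are these: S8-C1 rises to a double bond, C4-C9 rises to a double bond, and C7-C2 rises to a double bond. C9-C7 drops to a single bond, and C2-C1 drops to a single bond.

A reaction energy is the difference between the reactant and the product, each at its lowest located minimum; all energies are electronic energies in the gas phase; one set of geometries, optimised at B3LYP-D3(BJ)/def2-SVP, serves both levels.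

This step's reaction energy reads 9.9 kcal/mol at B3LYP/def2-SVP and 13.3 kcal/mol at B3LYP-D3(BJ)/def2-SVP; that is a shift of +3.4 kcal/mol.

For this class (290 counted steps), the median shift is +2.7 kcal/mol and eight of ten fall between +1.4 kcal/mol and +4.0 kcal/mol; this step is among those counted and lies inside that span.

On a further step of the class, its reaction energy at B3LYP/def2-SVP plus 2.7 kcal/mol stands for the one at B3LYP-D3(BJ)/def2-SVP, with a margin of 1.3 kcal/mol, that span's farthest reach from its median; what the margin covers is the shift's spread among the counted steps, not the error of either level.

For this step the rule yields 9.9 kcal/mol plus 2.7 kcal/mol, that is 12.6 kcal/mol, against 13.3 kcal/mol at B3LYP-D3(BJ)/def2-SVP; 0.7 kcal/mol apart, inside the margin.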